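The ring `C[c:4]1[n:8][n:6][cH:7][n:9][n:10]1` has six members, four nitrogens and two carbons. C4 carries a methyl group and sits between N8 and N10; C7 carries a hydrogen and sits between N6 and N9. N8 is bonded to N6, and N9 to N10. C4 and C7 therefore have two nitrogens between them on either path around the ring. The partner `C1CC1[C:1]#[CH:2]` is a terminal alkyne: C1 carries a cyclopropyl group, C2 carries a hydrogen.

The step as drawn: `C[c:4]1[n:8][n:6][cH:7][n:9][n:10]1.C1CC1[C:1]#[CH:2]>>C[C@@:4]12[N:8]=[N:6][C@@H:7]([N:9]=[N:10]1)[CH:2]=[C:1]2C1CC1`

Reading across the arrow, two bonds form, C4-C1 and C7-C2. So the methyl-bearing carbon ends up bonded to the cyclopropyl-bearing carbon, and the two hydrogen-bearing carbons end up bonded to each other. Nothing is lost as drawn; every atom of both molecules stays in the product. There, N8-N6 and N10-N9 are drawn as double bonds, C4-N8, C4-N10, N6-C7 and N9-C7 as single bonds, and C1-C2 as a double bond. C4 and C7 are linked by three bridges of two atoms each: N8 and N6, N10 and N9, C1 and C2.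

The step drawn here, read from left to right, is a Diels-Alder reaction of an azine with an alkyne.

The saddle point and the minima on both sides were optimised at B3LYP-D3(BJ)/def2-SVP, and every other level in these notes is a single point on those geometries. Open points for later me: how high does the barrier stand? How far does that number differ from one level to the next on the same geometries? And what size does the reaction energy take at each of them? The level is B3LYP-D3(BJ)/def2-SVP in the gas phase, the energies are given in electronic energy and a barrier is counted from the separated molecules, unless something else is named.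

I take the shifts ahead of the barriers, one level after another. To begin, in electronic energy in the gas phase, the change from B3LYP-D3(BJ)/def2-SVP to PBE0-D3(BJ)/def2-TZVP//B3LYP-D3(BJ)/def2-SVP moves the barrier, counted from the separated molecules, by 0.6 kcal/mol: the two values count as about the same. Next, in electronic energy in the gas phase, the change from B3LYP-D3(BJ)/def2-SVP to ωB97M-V/def2-TZVP//B3LYP-D3(BJ)/def2-SVP raises the barrier, counted from the separated molecules, by 4.6 kcal/mol. Last, in electronic energy in the gas phase, the change from B3LYP-D3(BJ)/def2-SVP to ωB97X-D/def2-SVP//B3LYP-D3(BJ)/def2-SVP raises the barrier, counted from the separated molecules, by 3.7 kcal/mol.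

And the barriers themselves, in the same order? With the saddle point and the minima on both sides kept as optimised at B3LYP-D3(BJ)/def2-SVP, the barrier in electronic energy above the separated molecules in the gas phase comes to 13.6 kcal/mol at B3LYP-D3(BJ)/def2-SVP, 13.0 kcal/mol at PBE0-D3(BJ)/def2-TZVP, 18.2 kcal/mol at ωB97M-V/def2-TZVP and 17.3 kcal/mol at ωB97X-D/def2-SVP.

Now the reaction energies, in the same order. For the step as drawn, the calculation finds a -40.0 kcal/mol reaction energy between the separate, relaxed molecules of the two sides, in electronic energy at B3LYP-D3(BJ)/def2-SVP in the gas phase. Next stands a -45.0 kcal/mol reaction energy between the separate, relaxed molecules of the two sides, in electronic energy at PBE0-D3(BJ)/def2-TZVP//B3LYP-D3(BJ)/def2-SVP in the gas phase. Then comes a -39.7 kcal/mol reaction energy between the separate, relaxed molecules of the two sides, in electronic energy at ωB97M-V/def2-TZVP//B3LYP-D3(BJ)/def2-SVP in the gas phase. The series closes with a -42.5 kcal/mol reaction energy between the separate, relaxed molecules of the two sides, in electronic energy at ωB97X-D/def2-SVP//B3LYP-D3(BJ)/def2-SVP in the gas phase.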